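`C[C@H:4]([NH2:7])[C@@:6](C)(N)[CH:1]=O`

Four atoms make up the ring of reacting atoms at the saddle point: C1, C6, C4 and N7. Note to self on where they sit in `C[C@H:4]([NH2:7])[C@@:6](C)(N)[CH:1]=O`. C1 is the aldehyde carbon. It hangs on C6, the carbon that also carries a methyl group and an amino group. C6 is bonded to C4, and C4 carries its own methyl group and the amino nitrogen N7.

Reading the whole step, `C[C@H:4]([NH2:7])[C@@:6](C)(N)[CH:1]=O>>C/[CH:4]=[C:6](/C)N.O=[CH:1][NH2:7]`, bond by bond: N7-C1 forms, C6-C1 breaks and C4-N7 breaks. Between the drawn structures C6-C4 rises to a double bond. So the amino group on C4 ends up on the aldehyde carbon, which gives `NC=O`, and what is left of the carbon chain is `C/C=C(/C)N`.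

The saddle point and the minima on both sides were optimised at B3LYP-D3(BJ)/def2-SVP. Every other level in these notes is a single point on those geometries. Convention, said once so I stop mixing things up: barriers are counted from the minimum at the reactant end of the path; unless something else is named they are given in electronic energy, in the gas phase, at B3LYP-D3(BJ)/def2-SVP.

Questions for later reading. How much of the barrier is tied to the dispersion term? What does going to each of the two other levels do to it? How high is it at each level?

Dispersion to start with: at B3LYP-D3(BJ)/def2-SVP, in electronic energy, the D3(BJ) dispersion term moves the barrier, counted from the minimum at the reactant end of the path, by 0.3 kcal/mol, which counts as about the same. Then come the two single-point levels. For this saddle point, going from B3LYP-D3(BJ)/def2-SVP to M06-2X/def2-TZVP//B3LYP-D3(BJ)/def2-SVP, in electronic energy in the gas phase, raises the barrier, counted from the minimum at the reactant end of the path, by 5.8 kcal/mol. Likewise, going from B3LYP-D3(BJ)/def2-SVP to ωB97M-V/def2-TZVP//B3LYP-D3(BJ)/def2-SVP, in electronic energy in the gas phase, raises the barrier, counted from the minimum at the reactant end of the path, by 5.1 kcal/mol.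

Now the barriers themselves, in the same order of levels: on the geometries optimised at B3LYP-D3(BJ)/def2-SVP, the saddle point's and those of the minima on both sides, the barrier in electronic energy above the minimum at the reactant end of the path in the gas phase comes to 54.3 kcal/mol at B3LYP-D3(BJ)/def2-SVP, 54.0 kcal/mol at B3LYP/def2-SVP, 60.1 kcal/mol at M06-2X/def2-TZVP and 59.5 kcal/mol at ωB97M-V/def2-TZVP.

Reaction energies get their own paragraph, same order again. With the dispersion term left off the calculation has a reaction energy in electronic energy between the minima at the two ends of the path at B3LYP/def2-SVP//B3LYP-D3(BJ)/def2-SVP in the gas phase that comes to -13.1 kcal/mol. The geometry's own level yields a reaction energy in electronic energy between the minima at the two ends of the path at B3LYP-D3(BJ)/def2-SVP in the gas phase that comes to -10.6 kcal/mol. Next comes a reaction energy in electronic energy between the minima at the two ends of the path at M06-2X/def2-TZVP//B3LYP-D3(BJ)/def2-SVP in the gas phase that comes to -7.1 kcal/mol. The remaining entry is a reaction energy in electronic energy between the minima at the two ends of the path at ωB97M-V/def2-TZVP//B3LYP-D3(BJ)/def2-SVP in the gas phase that comes to -6.3 kcal/mol.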